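Start with what the forecaster could see, and what it could not. It had the two structures, the bonds that change and the question being asked, and it had not one number from the calculation. You get the same view now. Here is the step: `c1ccc([N+:5](=[CH2:2])[O-:6])cc1.CCOC[C:1]#[CH:9]>>CCOC[C:1]1=[CH:9][O:6][N:5](c2ccccc2)[CH2:2]1`.

The step drawn here, read from left to right, is a 1,3-dipolar cycloaddition of a nitrone to an alkyne. Partner A is `[CH2:2]=[N+:5]([O-:6])c1ccccc1`, which bears C2, N5 and O6, and partner B is `[CH:9]#[C:1]COCC`, which bears C1 and C9.

Look at partner A. N5 carries the phenyl ring, a double bond to the methylene carbon C2 and the negatively charged oxygen O6, and N5 itself bears the positive charge. Now look at partner B. C9 is the terminal carbon of the triple bond, and C1 is the internal carbon, joined to the ethoxymethyl group. What must happen to turn these two into the product? C2 has to bond to C1, and O6 has to bond to C9. Those two new bonds close a five-membered ring of C1, C9, O6, N5 and C2. C2-N5 drops to a single bond, and C1-C9 drops to a double bond. The ethoxymethyl group stays on C1, and the phenyl ring stays on N5.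

So how would someone reason from here with no numbers? The forecaster reasoned that O6 was the more nucleophilic end of the nitrone. O6-C9 should then be the more advanced of the two forming bonds. The forecaster argued that C1 would have the smaller orbital coefficient. C2-C1 should therefore stay the longer bond at the saddle point. The forecaster expected both forming bonds to be long there.

And where along the path would that saddle point sit? The forecaster reasoned that the step would be strongly exothermic. It concluded that the transition state should be early.

How high would the climb be? The forecaster thought that bending a linear triple bond would cost distortion energy. It reasoned that the phenyl ring on N5 would steady the nitrone. The forecaster concluded that both effects would push the barrier up.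

Now to the calculation. Its saddle point has a single imaginary frequency of 366i cm-1, and the path runs in one stage. How long are the forming bonds at that point? On the carbon side the optimised structure has C2-C1 at 2.22 Å at the transition state. The forecast of 2.35 Å for C2-C1 turned out 0.13 Å too long, which counts as a hit. On the oxygen side stands O6-C9 at 2.15 Å. The forecast of 2.15 Å for O6-C9 turned out exactly right, which counts as a hit. For comparison, the product has C2-C1 at 1.51 Å at the product end of the path and O6-C9 at 1.36 Å. In the motion across the saddle point, C2-C1 makes up 62% of the stretching of the two forming bonds in the imaginary mode, and O6-C9 makes up 38% of the stretching of the two forming bonds in the imaginary mode.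

Lengths are one measure, and bond orders are another: charges are IAO charges and bond orders are Wiberg bond orders in the IAO basis, at B3LYP-D3(BJ)/def2-SVP. The two forming bonds show a bond order of 0.32 for C2-C1 at the transition state and a bond order of 0.29 for O6-C9. The bonds of the old framework stand at a bond order of 1.38 for C2-N5, a bond order of 2.50 for C1-C9 and a bond order of 1.23 for N5-O6. What does that come to as progress? C2-C1 stands at 32% of its change in bond order, and O6-C9 stands at 27% of its change in bond order. The two forming bonds have made 29% of their change in bond order on average, with a synchronicity of 0.91 at the transition state. The blind forecast that the transition state would be early holds: this is an early transition state.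

Now you can turn to the energy. What follows is electronic energy with zero-point energy at ωB97M-V/def2-TZVP on geometries from B3LYP-D3(BJ)/def2-SVP in the gas phase, with each barrier counted from the complex of the two partners, wherever nothing else is named. Over the whole step the calculation has a reaction energy of -42.5 kcal/mol in electronic energy with zero-point energy between the minima at the two ends of the path at ωB97M-V/def2-TZVP//B3LYP-D3(BJ)/def2-SVP in the gas phase. What does reaching the saddle point cost the two partners? On the side of distortion, the electronic distortion energy of partner A at B3LYP-D3(BJ)/def2-SVP in the gas phase, 9.0 kcal/mol, and that of partner B, 8.8 kcal/mol, are about the same. Set against that stands an electronic interaction energy of -12.3 kcal/mol between the two distorted partners at the transition state at B3LYP-D3(BJ)/def2-SVP in the gas phase. Between the frontier orbitals, the gap from the HOMO of partner B to the LUMO of partner A at B3LYP-D3(BJ)/def2-SVP, 5.7 eV, is smaller than the gap from the HOMO of partner A to the LUMO of partner B at B3LYP-D3(BJ)/def2-SVP, 6.8 eV.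

Finally, how high is the climb from the complex? Across the methods, the barrier in electronic energy with zero-point energy above the complex of the two partners in the gas phase, always with the saddle point and the minima on both sides as optimised at B3LYP-D3(BJ)/def2-SVP, comes to 13.8 kcal/mol at B3LYP-D3(BJ)/def2-SVP, 17.7 kcal/mol at M06-2X/6-311+G(d,p), 15.7 kcal/mol at M06-2X/6-31G(d), 18.7 kcal/mol at ωB97X-D/def2-TZVP and 17.1 kcal/mol at ωB97M-V/def2-TZVP. The blind forecast of 18.5 kcal/mol for the barrier in electronic energy with zero-point energy above the complex of the two partners at ωB97M-V/def2-TZVP//B3LYP-D3(BJ)/def2-SVP in the gas phase turned out 1.4 kcal/mol too high, which counts as a hit.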